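I begin with the dipole, `C/[N:2]=[N+:4](\C)[N-:3]C(=O)CC#N`. Three nitrogens stand in a chain. N2 at one end carries a methyl group. N4 in the middle carries a methyl group too, and the formal positive charge. N3 at the other end carries the formal negative charge and the cyanoacetyl group. Now the partner, `FC(F)[C:6]#[CH:5]`. It is a terminal alkyne. C6 bears the difluoromethyl group. C5 bears only hydrogen.

So the two ends of the dipole can meet the two ends of the triple bond in two ways. I write both down. Path 1 is `C/[N:2]=[N+:4](\C)[N-:3]C(=O)CC#N.FC(F)[C:6]#[CH:5]>>C[N:2]1[N:4](C)[N:3](C(=O)CC#N)[C:6](C(F)F)=[CH:5]1`. It joins N2 to C5 and N3 to C6. Path 2 is `C/[N:2]=[N+:4](\C)[N-:3]C(=O)CC#N.FC(F)[C:6]#[CH:5]>>C[N:2]1[N:4](C)[N:3](C(=O)CC#N)[CH:5]=[C:6]1C(F)F`. It joins N2 to C6 and N3 to C5.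

Each path forms two new bonds, and no bond breaks as drawn. On both paths C5-C6 drops to a double bond and N2-N4 drops to a single bond. The reacting atoms form a ring of five atoms at each transition state. The drawn products are `CN1C=C(C(F)F)N(C(=O)CC#N)N1C` and `CN1C(C(F)F)=CN(C(=O)CC#N)N1C`. They differ in one thing. In the first, the carbon with the difluoromethyl group is bonded to the acylated nitrogen. In the second, it is bonded to the methylated end of the ring.

Which way should it go? The forecaster reasoned that the acyl group would pull the negative charge of N3 into the carbonyl. It reasoned that N2 would be the stronger nucleophilic end. The forecaster argued that the difluoromethyl group would polarise the triple bond. It thought that C5 would then be the more electrophilic carbon. The forecaster judged that this match would pair N2 with C5 and N3 with C6. The forecaster expected that path 1 would have the lower barrier.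

Barriers are counted from the separated molecules; unless something else is named they are given in electronic energy, in the gas phase, at ωB97M-V/def2-TZVP//B3LYP-D3(BJ)/def2-SVP. The blind forecast that path 1 would have the lower barrier does not hold: the barrier in electronic energy above the separated molecules at ωB97M-V/def2-TZVP//B3LYP-D3(BJ)/def2-SVP in the gas phase on path 2, 8.4 kcal/mol, and that on path 1, 7.8 kcal/mol, are about the same.

I put the two barriers side by side once more. The barrier in electronic energy above the separated molecules at ωB97M-V/def2-TZVP//B3LYP-D3(BJ)/def2-SVP in the gas phase of path 1 and that of path 2 lie 0.6 kcal/mol apart, which counts as about the same. I write that down and commit to it. Path 1 and path 2 lie too close to name a winner.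

Now I go inside the transition states. How far have the new bonds come at each one? The bond orders are of Wiberg's kind, in the IAO basis and the charges are IAO charges, at B3LYP-D3(BJ)/def2-SVP.

I take path 1 to begin with. N2-C5 has made 32% of its change in bond order at the transition state of path 1, and N3-C6 has made 27% of its change in bond order. N2-C5 and N3-C6 are about equally far along at the transition state of path 1.

Then path 2, with its own pair of new bonds. N2-C6 has made 30% of its change in bond order at the transition state of path 2, and N3-C5 has made 34% of its change in bond order.

I step back to both saddle points at once. The transition state is early in both paths.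

Next I ask about charges, starting with the two ends of the dipole. The two paths are about the same in the charge on N2 and the charge on N3, all at the transition state.

I move on to the alkyne carbons, where the two paths pair the atoms differently. Path 1 shows -0.18 e on C5 at the transition state of path 1 and -0.05 e on C6. Path 2 shows -0.10 e on C6 at the transition state of path 2 and -0.13 e on C5.

Now I look at the far side of each path, the two ring products. The reaction energy in electronic energy between the separate, relaxed molecules of the two sides at ωB97M-V/def2-TZVP//B3LYP-D3(BJ)/def2-SVP in the gas phase on path 2, -64.8 kcal/mol, and that on path 1, -64.9 kcal/mol, are about the same.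

One last check remains on the barriers, with the energies taken from the method used for the geometries. The barrier in electronic energy above the separated molecules at B3LYP-D3(BJ)/def2-SVP in the gas phase on path 2, 2.5 kcal/mol, and that on path 1, 2.0 kcal/mol, are about the same.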